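Notes to self, start with the drawing. `O=C1CC[N+:8](=[CH2:7])[N-:1]1.C[C:6]#[C:2]c1ccccc1Cl>>C[C:6]1=[C:2](c2ccccc2Cl)[N:1]2C(=O)CC[N:8]2[CH2:7]1`

The five-membered ring of `O=C1CC[N+:8](=[CH2:7])[N-:1]1` has N1 sitting right next to the carbonyl group and carrying the formal negative charge. N8 is its ring neighbour, carries the formal positive charge and has a double bond out to the methylene carbon C7. So the two reacting ends of this partner are N1 and C7, with N8 between them. In `C[C:6]#[C:2]c1ccccc1Cl` the triple bond joins two carbons with different groups: C6 bears a methyl group and C2 bears the ortho-chlorophenyl ring. Neither alkyne carbon has a hydrogen.

The fork comes from how the two ends meet the two alkyne carbons. Path 1 forms C7-C6 and N1-C2, giving `C[C:6]1=[C:2](c2ccccc2Cl)[N:1]2C(=O)CC[N:8]2[CH2:7]1`. Here the aryl carbon is bonded to N1, right by the carbonyl side of the ring. Path 2 forms C7-C2 and N1-C6, giving `C[C:6]1=[C:2](c2ccccc2Cl)[CH2:7][N:8]2CCC(=O)[N:1]21`. Here the aryl carbon is bonded to the methylene carbon, and the methyl carbon sits on N1. Each path forms two bonds, and on each C7-N8 drops to a single bond. The alkyne link between C2 and C6 is triple as drawn and double in either product. Both products as drawn hold two five-membered rings sharing a nitrogen-nitrogen bond, so the skeletons are the same and only the placing of the two groups differs.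

The forecaster reasoned from the structures alone. The forecaster reasoned that N1 would act as the nucleophilic end and C7 as the electrophilic end. It reasoned that C2 could pass negative character into the aryl ring, so C6 should accept the nitrogen. That pairing would be N1 with C6 and C7 with C2. The forecaster thought that on path 1 the ortho chlorine would press against the carbonyl-bearing ring beside N1. The forecaster argued that the two effects would point the same way, and it guessed a size for the gap between the barriers. The forecaster expected that path 2 would have the lower barrier.

Unless something else is named, an energy here is an electronic energy at ωB97M-V/def2-TZVP on geometries from B3LYP-D3(BJ)/def2-SVP in the gas phase and a barrier is counted from the separated molecules. On the ordering of the two paths, the blind forecast that path 2 would have the lower barrier holds: the barrier in electronic energy above the separated molecules at ωB97M-V/def2-TZVP//B3LYP-D3(BJ)/def2-SVP in the gas phase on path 2, 7.7 kcal/mol, is lower than that on path 1, 8.8 kcal/mol. The blind forecast of 3.0 kcal/mol for the gap by which path 2 would lie below the other, both barriers taken in electronic energy above the separated molecules at ωB97M-V/def2-TZVP//B3LYP-D3(BJ)/def2-SVP in the gas phase, came out 1.9 kcal/mol too large, which counts as a hit.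

Now walk each path to its transition state and ask how far the new bonds have come. The bond orders are of Wiberg's kind, in the IAO basis and the charges are IAO charges, at B3LYP-D3(BJ)/def2-SVP. The transition state is early in both paths. Taking path 1, C7-C6 has made 38% of its change in bond order at the transition state of path 1, and N1-C2 has made 16% of its change in bond order. At the transition state of path 1, C7-C6 is further along than N1-C2. Over on path 2, C7-C2 has made 33% of its change in bond order at the transition state of path 2, and N1-C6 has made 25% of its change in bond order.

Putting the two paths side by side, path 2 is favoured over path 1, of the paths computed. In figures, the barrier in electronic energy above the separated molecules at ωB97M-V/def2-TZVP//B3LYP-D3(BJ)/def2-SVP in the gas phase of path 2 lies 1.1 kcal/mol below that of path 1. The levels tried split on the winner, and the verdict here belongs to ωB97M-V/def2-TZVP.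

What sets the two transition states apart? At the ends of the former triple bond's partner, the two paths are about the same in the charge on C7 and the charge on N1, all at the transition state. The alkyne carbons are the next place to look. Path 1 shows a charge of -0.06 e on C6 at the transition state of path 1 and a charge of -0.02 e on C2. Path 2 shows a charge of -0.12 e on C2 at the transition state of path 2 and a charge of 0.04 e on C6.

On to the two products. The reaction energy in electronic energy between the separate, relaxed molecules of the two sides at ωB97M-V/def2-TZVP//B3LYP-D3(BJ)/def2-SVP in the gas phase on path 1, -56.1 kcal/mol, is higher than that on path 2, -58.3 kcal/mol.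

Last check, the level used for the geometries: the barrier in electronic energy above the separated molecules at B3LYP-D3(BJ)/def2-SVP in the gas phase on path 1, 2.1 kcal/mol, and that on path 2, 2.8 kcal/mol, are about the same.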